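The ring of four reacting atoms at the saddle point of `C[C:2](=O)[C@@H:9](N)[CH2:8]C>>C/[CH:8]=[CH:9]/N.C[CH:2]=O` consists of C2, C9, C8 and H8. In this step a carbon-hydrogen bond forms, a carbon-carbon bond breaks, a carbon-hydrogen bond breaks and a carbon-carbon single bond becomes a double bond; the steps of its class, steps that start from one molecule, taken from two public data sets and computed anew, all share this pattern of bonds between the same elements. For the class it counts which bonds change and which of them share an atom, nothing else in the molecule; no member has more than 10 non-hydrogen atoms.

What is the starting molecule? It is an open-chain ketone, `C[CH2:8][C@H:9](N)[C:2](C)=O`, with an amino group on the carbon next to the carbonyl group. It carries no formal charge, and C9 is its one stereocentre.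

What sits at the reacting atoms? C2 is the carbonyl carbon: it bears the oxygen, a methyl group and C9. C9 bears the amino group, one hydrogen, C2 and C8. C8 is a methylene carbon with H8, a second hydrogen and a methyl group.

Which bonds change? C9-C2 breaks, and this divides the molecule into two fragments. C8-H8 breaks, and C2-H8 forms. C9-C8 rises to a double bond.

What stands at the end? Two neutral molecules. One is the enamine `C/[CH:8]=[CH:9]/N`: C8 now bears the methyl group and one hydrogen, C9 the amino group and one hydrogen, and the methyl and amino groups stand trans across the new double bond. The other is the aldehyde `C[CH:2]=O`, in which C2 now bears the former H8, the methyl group and the oxygen.

One level throughout, B3LYP-D3(BJ)/def2-SVP, geometries and harmonic frequencies included; 298.15 K, an ideal gas at 1 atm; in this class one molecule passes through the saddle point; each barrier is taken from the minimum at the reactant end of the path. The Gibbs free energy of activation is the electronic barrier plus the changes in zero-point energy and thermal enthalpy, plus the entropy term, which is minus the temperature times the change in entropy. This step's barrier: 75.7 kcal/mol in electronic energy, 73.8 kcal/mol in free energy; the correction is -1.9 kcal/mol. 270 steps of the class are counted: their median correction is -3.1 kcal/mol, and four of five run from -6.1 kcal/mol to -2.0 kcal/mol; this step's correction lies over that range. With only the electronic barrier of a further step in hand: take off 3.1 kcal/mol, keep 3.0 kcal/mol as margin; at least four of five counted steps lay inside. For this step the median correction gives 72.6 kcal/mol, the computed barrier 73.8 kcal/mol: a gap of 1.2 kcal/mol, inside the margin; the margin is the longer of that range's two sides from the median, so a step beyond the end nearer the median can still lie inside it.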